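`N#C[C:3]1=[C:4](C2OCCO2)[C@@H:9]2O[C@H:8]1[CH:2]=[CH:6]2>>N#C[c:3]1[c:4](C2OCCO2)[cH:9]o[cH:8]1.[CH:6]#[CH:2]`

`N#C[C:3]1=[C:4](c2ccccc2F)[C@H:9]2O[C@@H:8]1[CH:2]=[CH:6]2>>N#C[c:3]1[c:4](-c2ccccc2F)[cH:9]o[cH:8]1.[CH:6]#[CH:2]`

One class holds both reactions shown: taken from left to right as drawn, either one is a retro-Diels-Alder loss of an alkyne from a 7-oxanorbornadiene to a furan.

The two reactions differ at one position, the group on C4: a 1,3-dioxolan-2-yl ring in the 1,3-dioxolan-2-yl member and a 2-fluorophenyl ring in the 2-fluorophenyl member. The left-hand side of each reaction holds one bicyclic molecule, a six-membered carbon ring spanned by a single oxygen bridge. That bridge joins C8 and C9, and the carbon ring carries the double bonds C4-C3 and C2-C6. The right-hand side of each holds two molecules, a furan bearing the changed group and acetylene. The furan ring consists of the former bridging oxygen with C9, C4, C3 and C8, and the acetylene consists of C2 and C6. In both members, C9-C6 and C8-C2 are lost, and no new connection between atoms appears. Among the bonds that remain, C4-C3 drops to a single bond, C9-C4 and C3-C8 rise to double bonds, and C2-C6 rises to a triple bond. The changed group stands on C4 on both sides. C4 is itself an atom whose bonds change, and it is next to C9, which loses its bond to C6. The 1,3-dioxolan-2-yl group is attached through the carbon between its two oxygens, and the 2-fluorophenyl group through the ring carbon adjacent to the one bearing fluorine.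

The structures of reactants and products were optimised once, at B3LYP-D3(BJ)/def2-SVP, and their harmonic frequencies come from that level too; which member has the lower, that is the more negative, reaction energy is said only for differences above 1.0 kcal/mol; right-hand side less left-hand side, taken between the separate, relaxed molecules of the two sides: that is either member's reaction energy; the level B3LYP-D3(BJ)/def2-SVP and the gas phase are common to the four reaction energies; in the free energies the temperature is 298.15 K and each molecule is an ideal gas at 1 atm; where one molecule becomes two, vibration is traded for the free motion of a further molecule, and the entropy so gained puts the reaction energy in free energy below the electronic one.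

For the reaction energy in electronic energy the calculation returns 17.1 kcal/mol for the 1,3-dioxolan-2-yl member and 19.4 kcal/mol for the 2-fluorophenyl member, so that the 1,3-dioxolan-2-yl member lies 2.3 kcal/mol lower.

The 1,3-dioxolan-2-yl member's reaction energy in free energy amounts to 1.9 kcal/mol, the 2-fluorophenyl member's to 4.1 kcal/mol; the two differ by 2.2 kcal/mol, with the 1,3-dioxolan-2-yl member the lower.

On paper, the 2-fluorophenyl member's reaction forwards and the 1,3-dioxolan-2-yl member's backwards add up to an exchange, whose energy is the 2-fluorophenyl member's reaction energy less the 1,3-dioxolan-2-yl member's.

From electronic energy to free energy, -15.2 kcal/mol is the shift of the 1,3-dioxolan-2-yl member's reaction energy and -15.3 kcal/mol that of the 2-fluorophenyl member's; the difference between the two changes by 0.1 kcal/mol, from +2.3 kcal/mol to +2.2 kcal/mol.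

For this class the count runs over 202 pairs, which draw on 157 reactions: 0.3 kcal/mol is the median size of a difference's change, 15.3 kcal/mol that of a reaction energy's shift; in eight pairs out of ten the change is 1.3 kcal/mol or less; a lower member is named in electronic energy in 108 pairs; in free energy that member stays lower in 94, gives way in none, and the call is too close in 14; that count includes this pair.

In the case of one more pair from this class, take the difference as it stands in electronic energy and use that value in free energy: eight pairs out of ten stay within 1.3 kcal/mol; of the 108 ranked pairs the ranking survives in 94; for a single reaction energy the median shift is 15.3 kcal/mol, two times the difference's 0.3 kcal/mol or more; the accuracy of the harmonic treatment is not what these counts test.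

The rule, applied to this pair, misses by 0.1 kcal/mol, within the 1.3 kcal/mol allowed; the 1,3-dioxolan-2-yl member stays the lower member, in electronic energy and in free energy.

How often such an estimate holds was counted on some computed cases of the class; for further cases it may hold less often.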